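`C=C/[CH:8]=[N+:1](/C)[O-:9].C[C:7]([N+](=O)[O-])=[CH2:5]`

C8 of `C=C/[CH:8]=[N+:1](/C)[O-:9]` carries a vinyl group and one hydrogen, and its double bond runs to N1, which also bears a methyl group and O9. N1 has a formal positive charge and O9 a formal negative charge. In `C[C:7]([N+](=O)[O-])=[CH2:5]`, C7 carries a methyl group and a nitro group, and its double bond runs to C5, a methylene end.

What do these two molecules give? The right side of the step is `C=C[C@@H:8]1[N:1](C)[O:9][CH2:5][C@@:7]1(C)[N+](=O)[O-]`.

As drawn, from left to right, this step is a 1,3-dipolar cycloaddition of a nitrone to an alkene.

Which atoms meet? O9, the negatively charged end of the first molecule, meets the methylene end C5 of the second, and C8 meets C7, the carbon that bears the nitro group.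

Which bonds change? C8-C7 forms and O9-C5 forms. C8-N1 drops to a single bond, and C7-C5 drops to a single bond.

What does the product hold? A five-membered ring of C8, N1, O9, C5 and C7 stands there, with stereocentres drawn at C8 and C7. Neither N1 nor O9 carries a formal charge in it.

Each barrier stands above the separated molecules; all barriers rest on electronic energies from B3LYP-D3(BJ)/def2-SVP; the structures are the gas-phase ones throughout, and a solvent model is laid on them in single-point calculations.

This step's barrier is 3.2 kcal/mol in the gas phase and 5.0 kcal/mol in a conductor-like polarizable continuum model of acetonitrile; that makes a shift of +1.8 kcal/mol.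

In the class as counted, 489 steps, the median shift of the barrier is +3.0 kcal/mol; eight of ten lie between +1.6 kcal/mol and +4.4 kcal/mol; this step, itself counted, lies within that span.

Where a further step of this class comes in, the barrier in the conductor-like model of acetonitrile is estimated as the one in the gas phase plus 3.0 kcal/mol; the margin that goes with the estimate is 1.4 kcal/mol, the farthest that the span runs from its median; the margin takes up the spread of the shift: how near a continuum model comes to a real solvent is another matter.

Taking this step as the case, 3.2 kcal/mol plus 3.0 kcal/mol is 6.2 kcal/mol, while the conductor-like model of acetonitrile gives 5.0 kcal/mol; the two lie 1.2 kcal/mol apart, inside the margin; without the 3.0 kcal/mol of the rule the gap is 1.8 kcal/mol.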